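Student: Which bonds change when this ring opens, and where does the methoxy group end up?

Tutor: Begin with the drawing, `[H]/N=[C:5]1/C=N[C:7](C)([O:8]C)[O:1]1>>[H]/N=[C:5](/C=N\[C:7](C)=[O:1])[O:8]C`, and with what sits on the reacting atoms: C7 carries a methoxy group through O8, and across O1 it is joined to C5, which carries an exocyclic imine group. This step is classed by the bonds that change in it: a carbon-oxygen bond forms, two carbon-oxygen bonds break and a carbon-oxygen single bond becomes a double bond; the other members are steps that start from one molecule, taken from two public data sets and computed anew, that share this pattern. In the steps of one class the same bonds change and the same ones share an atom; the members have at most 10 non-hydrogen atoms.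

The reactant is a five-membered ring made up of O1, C5, a methine carbon, a nitrogen and C7. C7 bears four groups: O1, O8, a methyl group and the ring nitrogen, which is doubly bonded to the methine carbon. C5 bears O1, the methine carbon and the imine nitrogen, which carries one hydrogen. O8 links C7 to its own methyl group. In this step C7-O8 breaks and C5-O8 forms. C5-O1 breaks as well, and this opens the five-membered ring. C7-O1 rises to a double bond. At the saddle point, C5, O1, C7 and O8 form a ring of four atoms. The product is an open chain in which C5 carries the methoxy group through O8 beside its imine group, and C7 carries a carbonyl oxygen, O1.

The two barriers told here count from the minimum at the reactant end of the path; in this class one molecule passes through the saddle point; all at B3LYP-D3(BJ)/def2-SVP in the gas phase, the geometries and harmonic frequencies too. A barrier with zero-point energy is the electronic barrier plus the change in the energy that vibrations retain at absolute zero. The electronic barrier of this step, 66.5 kcal/mol, becomes 63.1 kcal/mol with zero-point energy: the correction amounts to -3.4 kcal/mol. Counted over 110 of the class's steps, the correction has a median of -2.7 kcal/mol; the middle four fifths reach from -3.4 kcal/mol to -1.6 kcal/mol; the step told here lies at the lower end of that range. A margin of 1.1 kcal/mol around the electronic barrier less 2.7 kcal/mol took in at least four in five of these steps: keep it for a further step. On this step the rule predicts 63.8 kcal/mol, the calculation finds 63.1 kcal/mol, 0.7 kcal/mol away, inside the margin.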